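`N[C:8]12C3[CH:3]1C1[CH:2]3[C:6]12N`

Let us begin with the ring of four atoms in which everything happens: C8, C3, C2 and C6. Find them in the reactant `N[C:8]12C3[CH:3]1C1[CH:2]3[C:6]12N`. C8 and C6 are the two carbons that each carry an amino group, and they are bonded to each other. C8 is also bonded to C3, and C6 is also bonded to C2. C3 and C2 have no bond between them in this structure.

Now look at the product `N[C:8]1=[C:6](N)C2[CH:3]3C1[CH:2]23`. What is different? C8-C3 breaks, C6-C2 breaks, and C3-C2 forms. C8-C6 rises to a double bond, with both amino groups still attached. So the four atoms trade partners around their ring, and the rest of the carbon cage stays bonded as it was.

That leaves you with questions the drawings cannot settle. Where on the path does the transition state lie? How high is it? Does the path run in one stage or in several? And at the top, how does the breaking of C8-C3 compare with the making of C3-C2?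

Two conventions, then we walk. On how bonds are gauged, by bond order is meant the Wiberg bond order in the IAO basis. On energies, unless something else is named, an energy here is an electronic energy at B3LYP-D3(BJ)/def2-SVP in the gas phase, and a barrier is counted from the minimum at the reactant end of the path.

Start near the reactant end and keep your eye on the three distances. In the calculation, at 1% of the stretch of the path in which the bonds change the electronic energy at B3LYP-D3(BJ)/def2-SVP in the gas phase is 14.3 kcal/mol above the minimum at the reactant end of the path, with C3-C2 at 2.22 Å (bond order 0.02), C8-C3 at 1.76 Å (0.83), C6-C2 at 1.55 Å (0.93).

Next, go to the top of the path and look at the same three bonds again. There, at 46% of that stretch the energy is 34.6 kcal/mol, with C3-C2 at 2.16 Å (bond order 0.23), C8-C3 at 2.13 Å (0.45), C6-C2 at 1.88 Å (0.58). Is that point the saddle point itself? Yes: the transition state lies at 46% of the stretch of the path in which the bonds change. By the computed bond changes, judged by how far the bond changes have come, the transition state is early.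

What about the bonds against each other? You can be told one thing: at the transition state, C8-C3 is further along than C3-C2. For each bond on its own there is a marker along the path. For the two bonds being given up, C8-C3 is half changed at 43% of the stretch of the path in which the bonds change, and C6-C2 is half changed at 52% of that stretch. For the new bond, C3-C2 is half changed at 65% of that stretch.

Is there a resting place anywhere between the two ends? The computed profile says that the path runs in one stage.

How high is the climb, then? The path's own top amounts to a 34.6 kcal/mol barrier in electronic energy above the minimum at the reactant end of the path at B3LYP-D3(BJ)/def2-SVP in the gas phase. A second energy evaluation on the same geometries yields a 40.8 kcal/mol barrier in electronic energy above the minimum at the reactant end of the path at ωB97M-V/def2-TZVP//B3LYP-D3(BJ)/def2-SVP in the gas phase.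

Finally, move on to the product end and check the four-atom ring once more, asking which contacts are still bonds. The optimised path shows that at 96% of the stretch of the path in which the bonds change the electronic energy at B3LYP-D3(BJ)/def2-SVP in the gas phase is 4.7 kcal/mol below the minimum at the reactant end of the path, with C3-C2 at 1.82 Å (bond order 0.83), C8-C3 at 2.32 Å (0.04), C6-C2 at 2.28 Å (0.04).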